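When `FC(F)(F)[C:2]#[N+:3][O-:4]` meets `C[C:8](C)=[CH:7]c1ncco1`, which carbon of the double bond ends up bound to oxygen? The trifluoromethyl compound offers a chain of three atoms: C2, which bears the trifluoromethyl group, then N3, with a formal positive charge, then the terminal O4, with a formal negative charge. The other molecule offers the double bond C7-C8. C8 carries two methyl groups, and C7 carries one hydrogen and a five-membered ring that contains nitrogen and oxygen. Each end of the chain bonds to one carbon of the double bond, so a new five-membered ring closes. Two orientations are open, and each is a path of its own.

The methyl-bearing carbon at oxygen path is drawn as `FC(F)(F)[C:2]#[N+:3][O-:4].C[C:8](C)=[CH:7]c1ncco1>>C[C:8]1(C)[O:4][N:3]=[C:2](C(F)(F)F)[C@H:7]1c1ncco1`. Here C2-C7 and O4-C8 form, and the product `C[C:8]1(C)[O:4][N:3]=[C:2](C(F)(F)F)[C@H:7]1c1ncco1` has O4 bound to the carbon with the two methyl groups. The methyl-bearing carbon at carbon path is drawn as `FC(F)(F)[C:2]#[N+:3][O-:4].C[C:8](C)=[CH:7]c1ncco1>>C[C:8]1(C)[C:2](C(F)(F)F)=[N:3][O:4][C@@H:7]1c1ncco1`. In this reverse orientation C2-C8 and O4-C7 form, and the product `C[C:8]1(C)[C:2](C(F)(F)F)=[N:3][O:4][C@@H:7]1c1ncco1` has C2 bound to that same carbon. In both products C7-C8 drops to a single bond and C2-N3 is drawn as a double bond. At the transition state of each path the reacting atoms form a ring of five atoms.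

By bond order is meant the Wiberg bond order in the IAO basis, at B3LYP-D3(BJ)/def2-SVP. With that measure, how far have the forming bonds come at each transition state? How high is each barrier, counted from the same pair of molecules? And how evenly do the two new bonds develop?

On the orientation that joins O4 to C8, the new bonds are present in part at the saddle point: C2-C7 has made 29% of its change in bond order at the transition state of the methyl-bearing carbon at oxygen path, and O4-C8 has made 22% of its change in bond order. The reverse orientation has its own pair of new bonds: C2-C8 has made 32% of its change in bond order at the transition state of the methyl-bearing carbon at carbon path, and O4-C7 has made 19% of its change in bond order.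

The heights come next, and both paths share one zero. Unless something else is named, barriers are counted from the separated molecules and given in electronic energy, in the gas phase, at ωB97M-V/def2-TZVP//B3LYP-D3(BJ)/def2-SVP. In the calculation, going from the methyl-bearing carbon at carbon path to the methyl-bearing carbon at oxygen path lowers the barrier in electronic energy above the separated molecules at ωB97M-V/def2-TZVP//B3LYP-D3(BJ)/def2-SVP in the gas phase by 2.4 kcal/mol, from 14.2 kcal/mol to 11.8 kcal/mol. On this gap, the methyl-bearing carbon at oxygen path is favoured over the methyl-bearing carbon at carbon path, of the paths computed.

What distinguishes the two saddle points? Their position along the path is the opening question, and here the transition state is early in both paths. The bond orders give the same comparison in figures: the mean share of their change in bond order that the two forming bonds have made at the transition state of the methyl-bearing carbon at carbon path, 26%, and that at the transition state of the methyl-bearing carbon at oxygen path, 25%, are about the same. The evenness of the two new bonds has a single figure for each path, and the synchronicity at the transition state of the methyl-bearing carbon at carbon path, 0.73, is smaller than that at the transition state of the methyl-bearing carbon at oxygen path, 0.85.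

The products come next, each relaxed and compared with the starting molecules: the reaction energy in electronic energy between the separate, relaxed molecules of the two sides at ωB97M-V/def2-TZVP//B3LYP-D3(BJ)/def2-SVP in the gas phase on the methyl-bearing carbon at carbon path, -50.8 kcal/mol, is higher than that on the methyl-bearing carbon at oxygen path, -55.2 kcal/mol. A second set of barriers stands beside the ones above: the barrier in electronic energy above the separated molecules at B3LYP-D3(BJ)/def2-SVP in the gas phase on the methyl-bearing carbon at carbon path, 7.9 kcal/mol, and that on the methyl-bearing carbon at oxygen path, 7.2 kcal/mol, are about the same.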